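`c1(c([c:7]c(CNC(c2cc(cc(C)n2)-c2nn(nn2)C[C@H]2CC[C@H](C(O)=O)CC2)=O)cc1)OC[CH:9]=[CH2:1])F`

What does it cost to join the radical carbon C7 to the terminal alkene carbon C1 of the neighbouring allyl group? The reaction as drawn is `c1(c([c:7]c(CNC(c2cc(cc(C)n2)-c2nn(nn2)C[C@H]2CC[C@H](C(O)=O)CC2)=O)cc1)OC[CH:9]=[CH2:1])F>>[C@H]1(Cn2nnc(-c3cc(C(=O)NCc4[c:7]5[CH2:1][CH:9]COc5c(F)cc4)nc(c3)C)n2)CC[C@H](C(=O)O)CC1`. The reaction is a six-membered ring closure by an aryl radical onto an allyl group.

In the reactant, the ring carbon C7 carries the unpaired electron and no hydrogen. One neighbour of C7 bears the allyloxy oxygen; the other bears the methylene group of the amide side chain, and that chain carries the methylpyridine, the tetrazole and the cyclohexane carboxylic acid. Fluorine stands on the ring carbon beyond the oxygen-bearing one. C9, the inner alkene carbon, is joined to the methylene group next to oxygen, and C1 is a terminal methylene group. C1-C7 forms, and C1-C9 drops to a single bond; the drawn product carries the unpaired electron on C9. The new ring of the product has six members, one of them oxygen.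

How far apart are C1 and C7 at the saddle, and how much has C1-C9 stretched there? The alkene bond appears as C1-C9 measuring 1.32 Å at the reactant end. The optimised saddle structure has C1-C7 at 2.29 Å at the transition state, next to C1-C9 measuring 1.35 Å in the transition structure. The two bonds then show C1-C7 measuring 1.51 Å at the product end and C1-C9 measuring 1.48 Å at the end of the path.

What does the closure cost, and where does the step finish? For the energies, gas-phase free energy (298 K, 1 atm, low modes after Grimme) is meant, counted from the minimum at the start of the path. The neural network potential OrbMol v2 gave the energies and geometries. The closure of C1-C7 comes with a barrier of 8.2 kcal/mol. The balance of the step is a reaction energy of -34.6 kcal/mol from one end of the path to the other. One starting conformer lies behind the barrier. The potential approximates ωB97M-V/def2-TZVPD.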